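The step is `CS[CH:9]=[C:6]=O.CC(C)(C)OC[CH:5]=[O:4]>>CS[C@H:9]1[C:6](=O)[O:4][C@@H:5]1COC(C)(C)C`. In the left-hand molecule, C9 carries a methylthio group and one hydrogen and is doubly bonded to C6. C6 bears no hydrogen: its two double bonds go to C9 and to the terminal oxygen. In the other molecule, C5 is an aldehyde carbon: it carries one hydrogen, a double bond to O4 and a methylene group, and that methylene group holds the ether oxygen of the tert-butoxy group. The sulfur stands directly on a reacting atom, whereas the ether oxygen stands one carbon away from C5. C9 and C6 are the two carbons of the ketene unit, and C5 and O4 are the two atoms of the carbonyl unit.

The step drawn here, read from left to right, is a [2+2] cycloaddition of a ketene with a carbonyl compound to a beta-lactone.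

Comparing the two sides of the arrow, two new bonds are drawn: C9-C5 joins carbon to carbon, and C6-O4 joins the central ketene carbon to the carbonyl oxygen of the partner. C9-C6 drops to a single bond, and C5-O4 drops to a single bond. The terminal oxygen on C6 stays a carbonyl oxygen. The ring that closes has four members, three carbons and one oxygen. The methylthio group and the tert-butoxymethyl group stand on neighbouring ring carbons, and the drawn product carries both of those carbons as stereocentres.

The drawing leaves the energy profile of this change open. The level is B3LYP-D3(BJ)/def2-SVP in the gas phase and the energies are given in electronic energy, unless something else is named; a barrier is counted from the complex of the two partners. By bond order is meant the Wiberg bond order in the IAO basis, by charge the IAO charge. Along the path the bonds change in one stage.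

The two distances to read along the path are C9-C5 and C6-O4, each with its bond order. 2% into the stretch of the path in which the bonds change, the electronic energy at B3LYP-D3(BJ)/def2-SVP in the gas phase stands at 13.0 kcal/mol above the complex of the two partners; C9-C5 is 2.76 Å long (bond order 0.03), C6-O4 is 2.23 Å long (0.10).

Where does the transition state lie? The transition state lies at 31% of the stretch of the path in which the bonds change. Judged by how far the bond changes have come, the transition state is early.

How high does it stand? The calculation finds a barrier in electronic energy above the complex of the two partners at B3LYP-D3(BJ)/def2-SVP in the gas phase that comes to 21.8 kcal/mol. Beside it stands a barrier in electronic energy above the complex of the two partners at ωB97M-V/def2-TZVP//B3LYP-D3(BJ)/def2-SVP in the gas phase that comes to 26.1 kcal/mol.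

How do C9-C5 and C6-O4 stand further on? 76% into the stretch of the path in which the bonds change, the electronic energy at B3LYP-D3(BJ)/def2-SVP in the gas phase stands at 3.4 kcal/mol above the complex of the two partners; C9-C5 is 1.82 Å long (bond order 0.81), C6-O4 is 1.39 Å long (0.96). At 76% of that stretch the path is not yet at its end: the energy there lies 27.8 kcal/mol above the minimum at the product end of the path. The step comes out with a -24.4 kcal/mol reaction energy in electronic energy between the minima at the two ends of the path at B3LYP-D3(BJ)/def2-SVP in the gas phase.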